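`CO[B:9](OC)[CH2:6][C:3](COC(C)=O)=[O:8]`

Two methoxy groups sit on the boron atom B9, and a ketone carbonyl stands next to the methylene carbon C6, in the reaction as drawn: `CO[B:9](OC)[CH2:6][C:3](COC(C)=O)=[O:8]>>CO[B:9](OC)[O:8][C:3](COC(C)=O)=[CH2:6]`. The step drawn here, read from left to right, is a 1,3-shift of boron from carbon to oxygen in an alpha-boryl ketone.

The reactant is a ketone that carries boron on one of its two alpha carbons. Its carbonyl carbon C3 is bonded to three atoms: the carbonyl oxygen O8, the methylene carbon C6 and the carbon of a second methylene group. That second methylene group bears the oxygen of an acetate ester, so the side chain on C3 is an acetoxymethyl group. Between C3 and the carbonyl carbon of the acetate stand that methylene carbon and the ester oxygen. C6 links C3 to B9 and bears two hydrogens. B9 is bonded to C6 and to the two methoxy oxygens, and it has no bond to O8 in the reactant. The reacting atoms form the chain B9, C6, C3, O8, with boron at one end and oxygen at the other. Neither structure carries a formal charge.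

The new bond B9-O8 forms between the two ends of that chain, and B9-C6 breaks. C6-C3 rises to a double bond, and C3-O8 drops to a single bond. None of the bonds of the methoxy groups or of the acetoxymethyl group changes. The product is a borate ester of an enol: B9 now bears three oxygens and no carbon, O8 joins B9 to C3, and C6 is a terminal methylene carbon doubly bonded to C3.

Barriers from the reactant at its lowest located minimum, in electronic energy, in the gas phase, on geometries optimised at B3LYP-D3(BJ)/def2-SVP. The barrier of this step: 29.8 kcal/mol at B3LYP/def2-SVP; 33.0 kcal/mol at B3LYP-D3(BJ)/def2-SVP; the move, +3.2 kcal/mol. In its class, 41 steps computed alike, the same change comes to +0.9 kcal/mol in the median and to between +0.1 kcal/mol and +1.4 kcal/mol in eight of ten: this step lies over the upper end of that span. Add the class's median to a barrier at B3LYP/def2-SVP: in eight of ten or more of these steps the sum lay within 0.8 kcal/mol of the barrier at B3LYP-D3(BJ)/def2-SVP; on a next step of the class allow for as much. For this step the sum did not come within the allowance: 30.7 kcal/mol, 2.3 kcal/mol from its barrier at B3LYP-D3(BJ)/def2-SVP; with nothing added the two barriers lie 3.2 kcal/mol apart; this step is itself among the 41 steps counted.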